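`C=C/[CH:8]=[N+:5](/C)[CH2-:7].CC[C:3]#[C:6]C>>C=C[C@H:8]1[N:5](C)[CH2:7][C:3](CC)=[C:6]1C`

`CC/[CH:8]=[N+:5](/C)[CH2-:7].CC[C:3]#[C:6]C>>CC[C@H:8]1[N:5](C)[CH2:7][C:3](CC)=[C:6]1C`

Read from left to right, both reactions drawn here are of one class: each is a 1,3-dipolar cycloaddition of an azomethine ylide to an alkyne.

In both the vinyl member and the ethyl member, the alkyne is the same molecule: C3 and C6 are joined by the triple bond, C3 carries an ethyl group and C6 carries a methyl group. The ylide core is also shared. N5 carries a methyl group and a formal positive charge and is double-bonded to C8; its other neighbour is C7, a methylene end with a formal negative charge. Two bonds form in each reaction, C8-C6 and C7-C3. No bond breaks as drawn: C8-N5 drops to a single bond, and C6-C3 drops to a double bond. The one group that is changed sits directly on C8, an atom at which a new bond forms: the vinyl member has a vinyl group there, and the ethyl member has an ethyl group there. Each product is a neutral five-membered ring made of N5, C7, C3, C6 and C8, with its one ring double bond between C3 and C6. C8 is now a saturated ring carbon bearing one hydrogen and the changed group, and in the product of the vinyl member that group keeps its own double bond.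

The energies at both levels rest on the geometries optimised at B3LYP-D3(BJ)/def2-SVP; the kind of energy and the medium stay the same throughout: electronic energy, in the gas phase; the two barriers have the same kind of zero: the separated molecules; no lower barrier is named where the two lie within 1.0 kcal/mol. At M06-2X/def2-TZVP the calculation gives 4.6 kcal/mol for the vinyl member and 5.8 kcal/mol for the ethyl member: the vinyl member has the lower barrier, by 1.2 kcal/mol. The barriers at ωB97M-V/def2-TZVP are 3.7 kcal/mol for the vinyl member and 5.0 kcal/mol for the ethyl member: the vinyl member has the lower barrier, by 1.3 kcal/mol. From M06-2X/def2-TZVP to ωB97M-V/def2-TZVP the vinyl member's barrier moves by -0.9 kcal/mol and the ethyl member's by -0.8 kcal/mol; taken as the ethyl member's barrier less the vinyl member's, the gap is +1.2 kcal/mol at M06-2X/def2-TZVP and +1.3 kcal/mol at ωB97M-V/def2-TZVP, a move of 0.1 kcal/mol. Over 178 counted pairs, made of 177 reactions of this class, the sizes of the moves have these medians: 0.8 kcal/mol for a barrier, 0.2 kcal/mol for a gap; for eight of ten gaps the move is 0.3 kcal/mol or less; where the gap is called at M06-2X/def2-TZVP, in 111 pairs, the order holds at ωB97M-V/def2-TZVP in 104, turns in none and is too close to call in 7; this pair is among those counted. If a further pair of this class is in question, what the gap is at M06-2X/def2-TZVP serves as the estimate at ωB97M-V/def2-TZVP, and eight of ten stay within 0.3 kcal/mol of that; the barriers themselves move at least twice as far: 0.8 kcal/mol in the median against 0.2 kcal/mol; these numbers are on the change of level alone, not on how true either level is. Here the gap moves by 0.1 kcal/mol, which is within the allowance of 0.3 kcal/mol; the pair's order holds: the vinyl member has the lower barrier at M06-2X/def2-TZVP and at ωB97M-V/def2-TZVP.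

How often such an estimate holds was counted on some computed cases of the class; for further cases it may hold less often.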